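Let us begin with what the forecaster has on the board: the drawn structures, the list of bonds that change, the level and the medium, and no number of any kind from the calculation. It cannot see a length, a charge or an energy. The product is drawn with a four-membered ring. As drawn, from left to right, this step is a [2+2] cycloaddition of two ketenes to a cyclobutane-1,3-dione. Partner A is `C[CH:1]=[C:2]=O`, which bears C1 and C2, and partner B is `CC(C)[CH:7]=[C:8]=O`, which bears C7 and C8. We read off the drawing that C1 carries the methyl group and C7 the isopropyl group, while C2 and C8 are the carbonyl carbons. C1-C8 forms, C2-C7 forms, and C1-C2 and C7-C8 each drop to a single bond.

Now we follow the forecaster. It reasoned that the isopropyl group would donate electrons more strongly than the methyl group, and that C7 would therefore be the more nucleophilic terminus. It expected C2 to be the more accessible central carbon. The forecaster concluded that C2-C7 would be the shorter of the two new bonds at the transition state. C1-C8 should stay the longer one, since C8 would sit next to the isopropyl group and C1 would be the weaker nucleophile. The forecaster pictured the two cumulenes meeting at right angles, which it thought geometrically demanding. It expected alkyl donation to ease that cost, and the isopropyl group should add to it by pressing on the methyl partner. The forecaster judged that one bond running ahead of the other would leave the overall progress intermediate, and that the transition state would therefore be central.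

Now the calculation. The product carries a C1-C8 distance of 1.54 Å at the product end of the path and a C2-C7 distance of 1.54 Å. We turn to the transition state, which has a single imaginary frequency of 244i cm-1. Its geometry has a C1-C8 distance of 1.71 Å at the transition state. The forecast of 2.55 Å for C1-C8 is 0.84 Å longer than the calculated value. The other new bond stands at a C2-C7 distance of 2.69 Å. The forecast of 1.98 Å for C2-C7 is 0.71 Å shorter than the calculated value.

How far has each bond come? The bond orders are of Wiberg's kind, in the IAO basis and the charges are IAO charges, at B3LYP-D3(BJ)/def2-SVP. We read a bond order of 0.65 for C1-C8 at the transition state and a bond order of 0.14 for C2-C7. The old carbon-carbon bonds stand at a bond order of 1.24 for C1-C2 and a bond order of 1.47 for C7-C8. On the new bonds, C1-C8 stands at 70% of its change in bond order, and C2-C7 stands at 15% of its change in bond order. The two forming bonds have made 42% of their change in bond order on average. The blind forecast that the transition state would be central holds: the transition state is central. Tracing the route itself, we find that the path has a single stage and that along the path C1-C8 changes before C2-C7. Charge moves between the molecules as well: partner A has given up 0.39 e of charge at the transition state, and partner B has taken up 0.39 e of charge at the transition state.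

That leaves the energy. The level is M06-2X/def2-TZVP//B3LYP-D3(BJ)/def2-SVP in the gas phase and the energies are given in enthalpy, unless something else is named; a barrier is counted from the separated molecules. Over the whole step we have a reaction energy in enthalpy between the separate, relaxed molecules of the two sides at M06-2X/def2-TZVP//B3LYP-D3(BJ)/def2-SVP in the gas phase that comes to -23.3 kcal/mol. To see what the climb costs, we split the transition state into its two distorted partners. The electronic distortion energy of partner B at B3LYP-D3(BJ)/def2-SVP in the gas phase, 28.8 kcal/mol, is larger than that of partner A, 10.9 kcal/mol. The 10.9 kcal/mol of electronic energy to distort partner A, the 28.8 kcal/mol of electronic energy to distort partner B and the electronic interaction energy of -25.1 kcal/mol between them add up to the barrier of 14.6 kcal/mol in electronic energy above the separated molecules at B3LYP-D3(BJ)/def2-SVP in the gas phase. Returning to enthalpy, the climb comes out as a barrier in enthalpy above the separated molecules at M06-2X/def2-TZVP//B3LYP-D3(BJ)/def2-SVP in the gas phase that comes to 20.4 kcal/mol. The blind forecast of 26.0 kcal/mol for the barrier in enthalpy above the separated molecules at M06-2X/def2-TZVP//B3LYP-D3(BJ)/def2-SVP in the gas phase lies 5.6 kcal/mol over the calculated value.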